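A: Every bond stays in place across this step, and start and end are drawn alike: `[CH3:4][c:6]1nn2[c:8]([n:1]c(nc2N(CC)CC)C)[c:7]1-[c:2]1[c:3](cc(c[cH:9]1)Cl)[Cl:5]`.

B: The moving part is C7-C2, the single bond from the five-membered ring to the dichlorophenyl ring.

A: The five-membered ring holds C6, C7 and C8, and it shares an edge with a six-membered ring that carries a methyl group and a diethylamino group. The second chlorine on the phenyl ring sits opposite C2.

B: What kind of step is this?

A: The step is the passage of two joined aromatic rings through one plane.

B: Which atoms flank the axis?

A: Of the four atoms beside the axis, C8 belongs to a fused ring, C6 bears a methyl group, C3 bears a chlorine and C9 bears a hydrogen.

B: And what meets what along the way?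

A: Going through the plane brings C8 past C9 and C6 past C3.

B: A second flat form, C8 beside C3, was left out.

A: What supplied the numbers?

B: Behind the energies and geometries stands OrbMol v2, which is a neural network potential.

A: A forecast came first, made from the drawing and the motion alone.

B: The forecaster noted that the two flanks differed sharply, with a methyl on one side of the fused rings and, on the other, N1 offering only a lone pair. In the flat form the forecaster placed Cl5 against the methyl on C6, the worst contact available, and judged H9 beside N1 mild, perhaps faintly attractive, so the methyl and chlorine were taken to set the barrier. The pivot on a five-membered ring splayed the outer angles, the forecaster reasoned, and moved the methyl away from the chlorine compared with a six-membered ring. The remaining contact was still thought severe enough to need in-plane bending of C7-C2, wider angles at C7 and C3, some out-of-plane buckling, and a turn of the methyl that let a hydrogen straddle the chlorine. Conjugation across C7-C2 was credited with giving back a little energy, and the barrier was placed well below that of a doubly ortho-substituted six-ring biaryl. For the start, the forecaster held that chlorine and methyl kept the rings far from coplanar, while the open N1 side and weak conjugation left them short of perpendicular.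

A: Then came the calculation.

B: Gas-phase electronic energy is meant, measured from the starting form, if nothing else is said.

A: The path crosses a saddle point 12.3 kcal/mol above the start in electronic energy and carries 14.1 kcal/mol as the free energy of activation at 298 K (low modes treated after Grimme).

B: The barrier rests on a single initial conformer.

A: What became of the forecast barrier?

B: The forecast of 13.0 kcal/mol for the barrier in electronic energy ended up 0.7 kcal/mol too high.

A: The potential stands in for ωB97M-V/def2-TZVPD.

B: How far does the axis turn?

A: At the top the twist about C7-C2 comes to 0°; it is about 55° at the outset and about 60° at the finish. At the top the torsion C8-C7-C2-C3 comes to 180°.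

B: What of the forecaster's opening twist?

A: On the twist at the start the forecaster said 66°, which is about 11° too wide.

B: And the axis bond with its angle?

A: C7-C2 is 1.47 Å at the outset, 1.50 Å at the top and 1.47 Å at the finish. At the outset the angle C7-C2-C3 is 123°, at the top 130°, at the finish 123°.

B: Which contacts tighten?

A: At the top, where C8 meets C9, N1···H9 is down to 1.99 Å. Where C6 passes C3, H4···Cl5 closes to 2.64 Å at the top.

B: How do the two ends compare?

A: The end minus the start is 0.2 kcal/mol in electronic energy, too little to call one the lower. The free energy of the step at 298 K comes to 0.2 kcal/mol.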